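The bonds to be made and the bonds that change order stand in `FC(F)(F)C(F)(F)[C:5](COC/[CH:8]=[CH:4]/[CH:2]=[CH2:3])=[CH2:6]>>FC(F)(F)C(F)(F)[C@:5]12COC[C@H:8]1[CH:4]=[CH:2][CH2:3][CH2:6]2`. As drawn, from left to right, this step is an intramolecular Diels-Alder reaction. The starting material is one open chain with a carbon-carbon double bond system at each end and an ether link between them. At one end sits a diene of four carbons, C3, C2, C4 and C8, with double bonds at C3-C2 and C4-C8 and a single bond at C2-C4 between them. C3 is an unsubstituted methylene end, and C2, C4 and C8 each carry one hydrogen. The C4-C8 double bond is drawn E. At the other end sits the alkene C5-C6. C6 is a methylene end with two hydrogens, and C5 carries no hydrogen. C5 bears a pentafluoroethyl group, directly on the alkene carbon. The link runs from C8 through a methylene group, the ether oxygen and a second methylene group to C5, three atoms in all. Two bonds form: C3-C6 joins the two methylene ends, and C8-C5 joins the two carbons that carry the link. C2-C4 rises to a double bond. C3-C2 drops to a single bond. C4-C8 drops to a single bond. C6-C5 drops to a single bond. The bonds to hydrogen, to fluorine and to the oxygen stay as drawn. The product holds two new rings that share the C8-C5 bond: a six-membered ring of C5, C8, C4, C2, C3 and C6, with its one double bond at C2-C4, and a five-membered ring of C5, C8, the two link methylene carbons and the oxygen. C5 is now a quaternary carbon bearing the pentafluoroethyl group, C8 bears one hydrogen, and both are stereocentres as drawn. In this class one molecule passes through the saddle point; level, geometries and harmonic frequencies: B3LYP-D3(BJ)/def2-SVP; an ideal gas, 298.15 K, 1 atm; barriers count from the reactant at its lowest located minimum. From electronic to Gibbs free energy a barrier adds three changes: zero-point energy, thermal enthalpy, and entropy times minus the temperature. 18.9 kcal/mol in electronic energy, 24.8 kcal/mol in free energy: a correction of +5.9 kcal/mol. The entropy term alone comes to +6.1 kcal/mol: a single molecule keeps its translation and nearly all its rotation on the way to the saddle point. Four in five of 338 counted reactions of the class show a correction from +2.8 kcal/mol to +5.1 kcal/mol, median +4.1 kcal/mol; here it lies over that range. A margin of 1.3 kcal/mol around the electronic barrier plus 4.1 kcal/mol took in at least four in five of these reactions: keep it for a further reaction. 18.9 kcal/mol plus 4.1 kcal/mol makes 23.0 kcal/mol; computed: 24.8 kcal/mol; the gap, 1.8 kcal/mol, lies outside the margin.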